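A nitro group and a methyl group share one ring carbon in `C1CCC[C:2]([CH3:3])([N+:5](=[O:6])[O-:9])CC1`: C2 is bonded to N5 of the nitro group, to the methyl carbon C3 and to two ring carbons. The ring of this molecule is seven-membered. C3 carries three hydrogens, H3 among them. N5 carries a formal positive charge and two oxygens, O6 by a double bond and O9 by a single bond, and O9 carries a formal negative charge.

The reaction as drawn is `C1CCC[C:2]([CH3:3])([N+:5](=[O:6])[O-:9])CC1>>C1CCC[C:2](=[CH2:3])CC1.[N:5](=[O:6])[OH:9]`.

As drawn, from left to right, this step is a five-centre loss of nitrous acid from a nitroalkane.

What stands on the product side? The hydrocarbon `[CH2:3]=[C:2]1CCCCCC1` is methylenecycloheptane, with C3 as its methylene end on C2. The other product, `[O:6]=[N:5][OH:9]`, is nitrous acid: N5 bears O6 by a double bond and O9 by a single bond, and O9 bears the former H3. Neither product has a formal charge on any atom.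

Which bonds are gone, and which are new? H3-C3 breaks, and C2-N5 breaks. H3 passes from C3 to O9, and H3-O9 is the new bond. C3-C2 rises to a double bond.

The geometries come from B3LYP-D3(BJ)/def2-SVP and stay the same at both levels; a reaction energy is the difference between the separate, relaxed molecules of the two sides; the comparison is of electronic energies in the gas phase.

This step's reaction energy is 23.6 kcal/mol at M06-2X/def2-TZVP and 23.1 kcal/mol at ωB97M-V/def2-TZVP, a shift of -0.5 kcal/mol.

Within the class, over 94 counted steps, the same change of level shifts the reaction energy by -0.6 kcal/mol in the median, by -0.9 kcal/mol to -0.1 kcal/mol in eight of ten; this step, one of those counted, lies inside that span.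

For a further step of this class, take 0.6 kcal/mol off its reaction energy at M06-2X/def2-TZVP to estimate the one at ωB97M-V/def2-TZVP, give or take 0.5 kcal/mol, as far as that span reaches from the median; what the margin covers is the shift's spread among the counted steps, not the error of either level; a margin of more than half the median (0.5 kcal/mol on 0.6 kcal/mol) leaves the sign of the shift settled in eight cases of ten and its size open between -0.9 kcal/mol and -0.1 kcal/mol: what carries over is which way, not how far.

Worked on this step, 23.6 kcal/mol less 0.6 kcal/mol makes 23.0 kcal/mol; the calculation at ωB97M-V/def2-TZVP has 23.1 kcal/mol, 0.1 kcal/mol away, inside the margin; without the median shift the two values lie 0.5 kcal/mol apart.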